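How high is the barrier of this step, and what does each way of quoting that barrier mean?

In `C[CH:5]=[N+:4]=[N-:2].CCOC(=O)[C:6]#[CH:8]>>CCOC(=O)[C:6]1=[CH:8][N:2]=[N:4][C@H:5]1C`, the diazo carbon C5 carries a methyl group and a hydrogen, and it is bonded to N4, with N2 at the end of the chain. In the alkyne, C6 bears the ester group and C8 bears a hydrogen. As drawn, two bonds form, C5-C6 and N2-C8. C5-N4 drops to a single bond, and C6-C8 drops to a double bond. The product is a ring of five atoms. As drawn, from left to right, this step is a 1,3-dipolar cycloaddition of a diazo compound to an alkyne.

The forecaster reasoned that C5 is the nucleophilic end of the dipole and that the ester group makes C8 the electrophilic end. The forecaster judged that bonding C5 to C6 is the electronically less favoured orientation. It expected that orientation to carry a somewhat higher barrier than the alternative. The forecaster thought the methyl group on C5 would raise the barrier slightly next to the ester. For the overall energy, the forecaster reasoned that two pi bonds would be traded for two new sigma bonds. It expected a strongly exothermic step from weak alkyne pi bonds and a conjugated product ring. It thought the ring would still carry a cost at its saturated carbon bearing the methyl group.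

Numbers need a convention. The setting, unless another is named: electronic energy, ωB97M-V/def2-TZVP//B3LYP-D3(BJ)/def2-SVP, the gas phase, with a barrier measured from the separated molecules.

At the transition state the reacting atoms form a ring of five atoms. The calculation places this saddle point at an 8.8 kcal/mol barrier above the separated molecules, in electronic energy at ωB97M-V/def2-TZVP//B3LYP-D3(BJ)/def2-SVP in the gas phase. The blind forecast of 15.0 kcal/mol for the barrier in electronic energy above the separated molecules at ωB97M-V/def2-TZVP//B3LYP-D3(BJ)/def2-SVP in the gas phase proved 6.2 kcal/mol too high.

Now the other kinds of energy, all for the same saddle point. The first correction brings a 10.1 kcal/mol barrier above the separated molecules, in electronic energy with zero-point energy at ωB97M-V/def2-TZVP//B3LYP-D3(BJ)/def2-SVP in the gas phase. The enthalpy of activation is the difference in enthalpy between the transition state and the separated molecules, with zero-point energy and thermal energy included in both. For this quantity the calculation has a 9.4 kcal/mol barrier above the separated molecules, in enthalpy at ωB97M-V/def2-TZVP//B3LYP-D3(BJ)/def2-SVP in the gas phase. The step to free energy brings a 22.2 kcal/mol barrier above the separated molecules, in free energy (harmonic, 1 atm) at ωB97M-V/def2-TZVP//B3LYP-D3(BJ)/def2-SVP in the gas phase. The treatment of the low modes yields a 23.0 kcal/mol barrier above the separated molecules, in free energy (low modes after Grimme, 1 atm) at ωB97M-V/def2-TZVP//B3LYP-D3(BJ)/def2-SVP in the gas phase. A change of standard state then yields a 21.1 kcal/mol barrier above the separated molecules, in free energy (low modes after Grimme, 1 M) at ωB97M-V/def2-TZVP//B3LYP-D3(BJ)/def2-SVP in the gas phase. Its harmonic counterpart stands at a 20.3 kcal/mol barrier above the separated molecules, in free energy (harmonic, 1 M) at ωB97M-V/def2-TZVP//B3LYP-D3(BJ)/def2-SVP in the gas phase.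

The step ends in the ring. The path has a reaction energy that comes to -59.9 kcal/mol between the minima at the two ends of the path, in electronic energy at ωB97M-V/def2-TZVP//B3LYP-D3(BJ)/def2-SVP in the gas phase. The same path shows a reaction energy that comes to -55.5 kcal/mol between the minima at the two ends of the path, in electronic energy at B3LYP-D3(BJ)/def2-SVP in the gas phase. The step also has a reaction energy that comes to -64.6 kcal/mol between the separate, relaxed molecules of the two sides, in electronic energy at ωB97M-V/def2-TZVP//B3LYP-D3(BJ)/def2-SVP in the gas phase. The blind forecast of -45.0 kcal/mol for the reaction energy in electronic energy between the separate, relaxed molecules of the two sides at ωB97M-V/def2-TZVP//B3LYP-D3(BJ)/def2-SVP in the gas phase proved 19.6 kcal/mol too high.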